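Look at the reaction as drawn, `COC[C@H:5](C)[CH2:6][N+:2](C)(C)[CH2-:7]>>C[N:2](C)[CH3:7].COC[C:5](C)=[CH2:6]`, and ask what sits on the reacting atoms. N2 carries a formal positive charge and two methyl groups. Its neighbour C7 is a methylene carbon with a formal negative charge. A second methylene carbon, C6, links N2 to C5, and C5, a stereocentre, bears H5, a methyl group and a methoxymethyl group. The step drawn here, read from left to right, is an alpha',beta elimination of a free ammonium ylide over five centres, the ylide carbon taking the beta hydrogen, giving an alkene and a tertiary amine. Which bonds change? The H5-C5 bond breaks, the H5-C7 bond forms, and in the same step the C6-N2 bond breaks. What is new in the products? In `C[N:2](C)[CH3:7]`, C7 is a methyl carbon and N2 is a neutral nitrogen with three methyl groups. In `[CH2:6]=[C:5](C)COC`, C5-C6 rises to a double bond, with C6 a terminal methylene carbon and C5 bearing the methyl and methoxymethyl groups.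

Geometries from B3LYP-D3(BJ)/def2-SVP; on them electronic energies in the gas phase, barriers from the reactant at its lowest located minimum. From B3LYP-D3(BJ)/def2-SVP to B3LYP-D3(BJ)/def2-TZVP this step's barrier goes from 5.4 kcal/mol to 6.6 kcal/mol: by +1.2 kcal/mol. Over 35 steps of the class, computed alike, that change has a median of +0.9 kcal/mol; its middle eight tenths run from +0.4 kcal/mol to +1.4 kcal/mol: this step lies inside that span. On a next step computed alike the B3LYP-D3(BJ)/def2-SVP barrier and the class's median together estimate the barrier that B3LYP-D3(BJ)/def2-TZVP would give, allowance 0.5 kcal/mol: among the steps counted the allowance covered eight of ten or more. Taken as it is, this step's barrier at B3LYP-D3(BJ)/def2-SVP misses the one at B3LYP-D3(BJ)/def2-TZVP by 1.2 kcal/mol; adding the median gives 6.3 kcal/mol and leaves 0.3 kcal/mol: within the allowance. The 35 steps counted do not include this step.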